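Look at this step with me: `C[C:3]([CH3:1])=[C:6](C)[N-:9][N+:2]#[C:8]c1cccc(Cl)c1>>C[C:3](=[CH2:1])/[C:6](C)=[N:9]\[N:2]=[CH:8]\c1cccc(Cl)c1`.

You have to make H1-C8 and break H1-C1. What does the drawing ask for besides those two? C1-C3 rises to a double bond, C3-C6 drops to a single bond, and C6-N9 rises to a double bond. N2-C8 is drawn triple on the left and double on the right, and the formal charges on N9 and N2 are gone on the right. Look also at the substituents: C3 bears two methyl groups, one of them C1, C6 bears a methyl group, and C8 bears a chlorophenyl ring. The step drawn here, read from left to right, is a [1,6] shift of hydrogen from a methyl group, cis to the dipole on the far carbon of the vinyl group, to the nitrile carbon of an N-vinyl nitrile imine, giving an azine. This shift is one of two rival steps of this nitrile imine, and this calculation does not show it to beat the other, ring closure to a 4H-pyrazole.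

Where do the energies come from? The saddle point and the minima on both sides were optimised at B3LYP-D3(BJ)/def2-SVP, and each other level you meet here is a single point on those geometries. Unless the sentence names something else, read every energy as electronic energy at B3LYP-D3(BJ)/def2-SVP in the gas phase and every barrier as measured from the reactant at its lowest located minimum. That leaves you two questions. What does going to another level do to the barrier for carrying H1 from C1 to C8? And what is the barrier at each level?

Take the shifts now, and begin with a change of basis set alone. Set against B3LYP-D3(BJ)/def2-SVP, B3LYP-D3(BJ)/def2-TZVP//B3LYP-D3(BJ)/def2-SVP moves the barrier, counted from the reactant at its lowest located minimum, by 0.3 kcal/mol: the two values count as about the same; both barriers are in electronic energy in the gas phase. Next, go back to the original basis set and change the functional. Set against B3LYP-D3(BJ)/def2-SVP, PBE0-D3(BJ)/def2-SVP//B3LYP-D3(BJ)/def2-SVP moves the barrier, counted from the reactant at its lowest located minimum, by 0.4 kcal/mol: the two values count as about the same; both barriers are in electronic energy in the gas phase. Keep that basis set and change the functional once again. Set against B3LYP-D3(BJ)/def2-SVP, ωB97X-D/def2-SVP//B3LYP-D3(BJ)/def2-SVP moves the barrier, counted from the reactant at its lowest located minimum, by 0.2 kcal/mol: the two values count as about the same; both barriers are in electronic energy in the gas phase. Now change the basis set of that last level. Set against B3LYP-D3(BJ)/def2-SVP, ωB97X-D/def2-TZVP//B3LYP-D3(BJ)/def2-SVP moves the barrier, counted from the reactant at its lowest located minimum, by 0.4 kcal/mol: the two values count as about the same; both barriers are in electronic energy in the gas phase. The final level changes functional and basis set at once. Set against B3LYP-D3(BJ)/def2-SVP, M06-2X/6-311+G(d,p)//B3LYP-D3(BJ)/def2-SVP raises the barrier, counted from the reactant at its lowest located minimum, by 1.8 kcal/mol; both barriers are in electronic energy in the gas phase.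

And the barriers themselves? Keep the same order, starting from the level of the geometry, which has a 22.9 kcal/mol barrier at B3LYP-D3(BJ)/def2-SVP in the gas phase, in electronic energy, above the reactant at its lowest located minimum. The change of basis set brings you to a 23.2 kcal/mol barrier at B3LYP-D3(BJ)/def2-TZVP//B3LYP-D3(BJ)/def2-SVP in the gas phase, in electronic energy, above the reactant at its lowest located minimum. The next entry is a 22.5 kcal/mol barrier at PBE0-D3(BJ)/def2-SVP//B3LYP-D3(BJ)/def2-SVP in the gas phase, in electronic energy, above the reactant at its lowest located minimum. Then comes a 22.7 kcal/mol barrier at ωB97X-D/def2-SVP//B3LYP-D3(BJ)/def2-SVP in the gas phase, in electronic energy, above the reactant at its lowest located minimum. Beside it you place a 23.3 kcal/mol barrier at ωB97X-D/def2-TZVP//B3LYP-D3(BJ)/def2-SVP in the gas phase, in electronic energy, above the reactant at its lowest located minimum. The final level gives a 24.7 kcal/mol barrier at M06-2X/6-311+G(d,p)//B3LYP-D3(BJ)/def2-SVP in the gas phase, in electronic energy, above the reactant at its lowest located minimum.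

What about the whole step, from the nitrile imine to the azine? Walk through the levels once more, in that order. The level of the geometry has a reaction energy of -21.5 kcal/mol at B3LYP-D3(BJ)/def2-SVP in the gas phase, in electronic energy, between the reactant and the product, each at its lowest located minimum. Its companion with the other basis set has a reaction energy of -23.3 kcal/mol at B3LYP-D3(BJ)/def2-TZVP//B3LYP-D3(BJ)/def2-SVP in the gas phase, in electronic energy, between the reactant and the product, each at its lowest located minimum. The calculation then gives a reaction energy of -20.2 kcal/mol at PBE0-D3(BJ)/def2-SVP//B3LYP-D3(BJ)/def2-SVP in the gas phase, in electronic energy, between the reactant and the product, each at its lowest located minimum. Next you have a reaction energy of -26.0 kcal/mol at ωB97X-D/def2-SVP//B3LYP-D3(BJ)/def2-SVP in the gas phase, in electronic energy, between the reactant and the product, each at its lowest located minimum. Then comes a reaction energy of -27.3 kcal/mol at ωB97X-D/def2-TZVP//B3LYP-D3(BJ)/def2-SVP in the gas phase, in electronic energy, between the reactant and the product, each at its lowest located minimum. The final entry is a reaction energy of -27.2 kcal/mol at M06-2X/6-311+G(d,p)//B3LYP-D3(BJ)/def2-SVP in the gas phase, in electronic energy, between the reactant and the product, each at its lowest located minimum.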